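Note to self, read the drawing first: `Br[C:7]([CH:2]=[CH2:3])=[CH2:4].O=C[C:6](F)=[CH2:8]>>O=C[C@:6]1(F)[CH2:4][C:7](Br)=[CH:2][CH2:3][CH2:8]1`. In the diene `[CH2:3]=[CH:2][C:7](=[CH2:4])Br` the bromine sits on C7, an inner carbon of the chain C3, C2, C7, C4, and C4 is the end next to it. In the dienophile `[CH2:8]=[C:6](F)C=O` C6 carries both the fluorine and the formyl group, while its partner C8 is a bare methylene end. Two bonds form, C3-C8 and C4-C6. C2-C7 rises to a double bond. C3-C2 drops to a single bond, C7-C4 drops to a single bond, and C8-C6 drops to a single bond. The product ring has six carbons, with fluorine and formyl on C6 and bromine still on C7.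

As drawn, from left to right, this step is a Diels-Alder reaction.

The forecaster reasoned that the formyl group would lower the acceptor orbital of the dienophile, and it expected a barrier below that of a plain diene with a plain alkene. Fluorine on C6 should add a small inductive pull, and the bromine should raise the reactivity of the diene slightly. The forecaster thought that trading two pi bonds for two sigma bonds would take the step downhill. A cost should come from building a fluorinated quaternary ring carbon and from losing the conjugation of the enal and the diene.

How high is the climb, then? The setting, unless another is named: electronic energy, ωB97M-V/def2-TZVP//B3LYP-D3(BJ)/def2-SVP, the gas phase, with a barrier measured from the separated molecules. The calculation puts the saddle point at a barrier of 18.1 kcal/mol above the separated molecules, in electronic energy at ωB97M-V/def2-TZVP//B3LYP-D3(BJ)/def2-SVP in the gas phase. The blind forecast of 19.5 kcal/mol for the barrier in electronic energy above the separated molecules at ωB97M-V/def2-TZVP//B3LYP-D3(BJ)/def2-SVP in the gas phase was 1.4 kcal/mol too high, which counts as a hit.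

Now the same saddle point in other kinds of energy. Zero-point energy brings a barrier of 19.7 kcal/mol above the separated molecules, in electronic energy with zero-point energy at ωB97M-V/def2-TZVP//B3LYP-D3(BJ)/def2-SVP in the gas phase. Enthalpy comes out as a barrier of 19.0 kcal/mol above the separated molecules, in enthalpy at ωB97M-V/def2-TZVP//B3LYP-D3(BJ)/def2-SVP in the gas phase. The harmonic free energy reads as a barrier of 32.6 kcal/mol above the separated molecules, in free energy (harmonic, 1 atm) at ωB97M-V/def2-TZVP//B3LYP-D3(BJ)/def2-SVP in the gas phase. The low-mode treatment turns that into a barrier of 33.3 kcal/mol above the separated molecules, in free energy (low modes after Grimme, 1 atm) at ωB97M-V/def2-TZVP//B3LYP-D3(BJ)/def2-SVP in the gas phase.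

A standard state of a free energy for dissolved molecules is the reference concentration at which every species is counted, a fixed molar value. On that footing the harmonic free energy stands at a barrier of 30.7 kcal/mol above the separated molecules, in free energy (harmonic, 1 M) at ωB97M-V/def2-TZVP//B3LYP-D3(BJ)/def2-SVP in the gas phase. The low-mode version stands at a barrier of 31.4 kcal/mol above the separated molecules, in free energy (low modes after Grimme, 1 M) at ωB97M-V/def2-TZVP//B3LYP-D3(BJ)/def2-SVP in the gas phase.

Next the level of theory, with the geometries kept fixed. One set of structures, the saddle point and the minima on both sides as optimised at B3LYP-D3(BJ)/def2-SVP, gives a barrier in electronic energy above the separated molecules in the gas phase of 10.9 kcal/mol at B3LYP-D3(BJ)/def2-SVP, 18.1 kcal/mol at B3LYP/6-31G(d), 9.8 kcal/mol at B3LYP-D3(BJ)/6-31G(d), 14.1 kcal/mol at B3LYP-D3(BJ)/def2-TZVP and 18.1 kcal/mol at ωB97M-V/def2-TZVP. Measured from the geometry's own level, going from B3LYP-D3(BJ)/def2-SVP to B3LYP/6-31G(d)//B3LYP-D3(BJ)/def2-SVP, in electronic energy in the gas phase, raises the barrier, counted from the separated molecules, by 7.2 kcal/mol. In the same comparison, going from B3LYP-D3(BJ)/def2-SVP to B3LYP-D3(BJ)/6-31G(d)//B3LYP-D3(BJ)/def2-SVP, in electronic energy in the gas phase, lowers the barrier, counted from the separated molecules, by 1.1 kcal/mol. The remaining comparison: going from B3LYP-D3(BJ)/def2-SVP to B3LYP-D3(BJ)/def2-TZVP//B3LYP-D3(BJ)/def2-SVP, in electronic energy in the gas phase, raises the barrier, counted from the separated molecules, by 3.2 kcal/mol.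

Solvent models come at the end of this list. Going from the gas phase to a conductor-like polarizable continuum model of acetonitrile at B3LYP-D3(BJ)/def2-SVP, in electronic energy, moves the barrier, counted from the separated molecules, by 0.8 kcal/mol: the two values count as about the same, while going from the gas phase to the SMD (solvation model based on density) continuum model of acetonitrile at B3LYP-D3(BJ)/def2-SVP, in electronic energy, lowers the barrier, counted from the separated molecules, by 1.9 kcal/mol. For the other solvent, going from the gas phase to a conductor-like polarizable continuum model of toluene at B3LYP-D3(BJ)/def2-SVP, in electronic energy, moves the barrier, counted from the separated molecules, by 0.4 kcal/mol: the two values count as about the same, while going from the gas phase to the SMD (solvation model based on density) continuum model of toluene at B3LYP-D3(BJ)/def2-SVP, in electronic energy, lowers the barrier, counted from the separated molecules, by 1.1 kcal/mol.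

Where does the step lead? The geometry's own level gives a -45.4 kcal/mol reaction energy between the minima at the two ends of the path, in electronic energy at B3LYP-D3(BJ)/def2-SVP in the gas phase. The home level gives a -48.8 kcal/mol reaction energy between the minima at the two ends of the path, in electronic energy at ωB97M-V/def2-TZVP//B3LYP-D3(BJ)/def2-SVP in the gas phase. The separated molecules give a -50.5 kcal/mol reaction energy between the separate, relaxed molecules of the two sides, in electronic energy at ωB97M-V/def2-TZVP//B3LYP-D3(BJ)/def2-SVP in the gas phase. The blind forecast of -36.0 kcal/mol for the reaction energy in electronic energy between the separate, relaxed molecules of the two sides at ωB97M-V/def2-TZVP//B3LYP-D3(BJ)/def2-SVP in the gas phase was 14.5 kcal/mol too high.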